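Let us start with what stands on the board. The reactant is `[H]/N=[CH:1]/[CH:9](C)[CH:5](O)[OH:3]`. C1 is the imine carbon, doubly bonded to nitrogen and carrying one hydrogen. Next to it sits C9, which bears a methyl group. C9 is joined to C5, and C5 carries two hydroxyl groups, one of which is O3. The products are `C/[CH:9]=[CH:5]/O` and `[H]/N=[CH:1]/[OH:3]`. So the hydroxyl oxygen O3 has to move from one carbon to another. C1-O3 forms. C9-C1 breaks. C5-O3 breaks. C5-C9 rises to a double bond. The atoms C1, C9, C5 and O3 make up a ring of four atoms at the transition state.

What would one say from the drawing alone? The forecaster reasoned that nitrogen pulls electron density away from C1 and that the lone pairs on O3 would reach for that carbon as in an addition to an imine. It reasoned that the carbon-carbon bond would give way only once C1 had become more saturated. From that asynchrony the forecaster pictured two stages along the path through one saddle. The forecaster argued that a tight square should give poor orbital overlap, and that O3 would have to give up part of its bond to C5 in advance of any return from C1. The forecaster thought that no anionic centre would ease the cost, so a high barrier was expected. The saddle was expected to be central, since the forecaster judged that bond making and bond breaking would both have progressed there.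

Now we walk the path from the reactant end. Two conventions go up in the corner of the board. On energies: unless something else is named, an energy here is an electronic energy at B3LYP-D3(BJ)/def2-SVP in the gas phase, and a barrier is counted from the minimum at the reactant end of the path. On the electronic bookkeeping: the charges are IAO charges and the bond orders are of Wiberg's kind, in the IAO basis.

We look at the four-atom ring where the stretch opens, and ask where O3 stands relative to its two carbons: at 1% of the stretch of the path in which the bonds change the electronic energy at B3LYP-D3(BJ)/def2-SVP in the gas phase is 21.4 kcal/mol above the minimum at the reactant end of the path, with C1-O3 at 2.19 Å (bond order 0.07), C9-C1 at 1.53 Å (0.97), C5-O3 at 1.45 Å (0.91).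

Next we want the region close to the top, with the same three bonds in view. In the calculation, at 49% of that stretch the energy is 73.2 kcal/mol, with C1-O3 at 1.60 Å (bond order 0.63), C9-C1 at 1.66 Å (0.80), C5-O3 at 1.92 Å (0.45).

Where is the saddle itself? The computed path says that the transition state lies at 55% of the stretch of the path in which the bonds change. Regarding its position: the blind forecast that the transition state would be central holds: judged by how far the bond changes have come, the transition state is central.

Which bond moves when? For the two carbon-oxygen bonds, along the path C1-O3 and C5-O3 change together. The carbon-carbon bond is the remaining one, and C9-C1 is half changed at 70% of the stretch of the path in which the bonds change. Turning to the sequence, the blind forecast that C1-O3 would change before C9-C1 along the path holds: along the path C9-C1 lags behind C1-O3. The forecast that the path would run in two stages does not hold: the path has a single stage.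

How high is the top? The climb comes out as a barrier of 74.2 kcal/mol in electronic energy above the minimum at the reactant end of the path at B3LYP-D3(BJ)/def2-SVP in the gas phase. A single-point energy on the same geometries yields a barrier of 76.8 kcal/mol in electronic energy above the minimum at the reactant end of the path at ωB97M-V/def2-TZVP//B3LYP-D3(BJ)/def2-SVP in the gas phase. As to the height, the blind forecast of 50.0 kcal/mol for the barrier in electronic energy above the minimum at the reactant end of the path at B3LYP-D3(BJ)/def2-SVP in the gas phase came out 24.2 kcal/mol too low.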